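The reaction as drawn is `CC[C:2]#[N+:7][CH2-:8].CS[CH:6]=[CH2:4]>>CC[C:2]1=[N:7][CH2:8][CH2:4][C@H:6]1SC`. Start with the groups. The nitrile ylide `CC[C:2]#[N+:7][CH2-:8]` carries an ethyl group on C2, and that carbon has a triple bond to N7, the nitrogen with the formal plus charge. On the far side of N7 sits C8, a methylene end with the formal minus charge and nothing on it but hydrogen. The alkene `CS[CH:6]=[CH2:4]` reads plainly: C6 carries a methylthio group, attached through sulfur, and C4 is a methylene end with hydrogen alone. So the two ends of the chain C2, N7, C8 face two alkene carbons, and the labels pair them off: C2 goes to C6, and C8 goes to C4. That pairing leaves the carbon with the ethyl group directly bonded to the carbon with the sulfur group in the product `CC[C:2]1=[N:7][CH2:8][CH2:4][C@H:6]1SC`. The product is a five-membered ring with one nitrogen in it. Walk round it and the atoms come in the order C2, N7, C8, C4, C6, then back to C2. C2 still holds the ethyl group and now has a double bond to nitrogen, so the ring is an imine. C6 still holds the sulfur group and is drawn as a stereocentre, with C4 on one side and C2 on the other. C8 and C4 are now two neighbouring ring methylenes. Nothing leaves: every atom of both starting molecules ends up in the ring or on it. How high is the barrier for this step?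

Energies are electronic, at B3LYP-D3(BJ)/def2-SVP; the barrier is counted from the complex of the two partners; each number in a solvent rests on single points at the gas-phase geometries and is set against the gas phase; 0.5 kcal/mol or less counts as about the same. The calculation arrives at a barrier of 10.2 kcal/mol in the gas phase. Acetonitrile raises the barrier by 0.8 kcal/mol in the conductor-like model and raises it by 1.0 kcal/mol in SMD. Toluene raises the barrier by 0.5 kcal/mol in the conductor-like model and raises it by 0.6 kcal/mol in SMD: the first counts as about the same as in the gas phase. Between the two solvents in the conductor-like model the barrier differs by 0.3 kcal/mol, which counts as about the same. The charges are IAO charges. The labelled atoms are C2, N7 and C8 of the ylide and C6 and C4 of the alkene: C2-C6 forms, C8-C4 forms and C6-C4 drops to a single bond, while C8-N7 is drawn as a single bond on both sides. The labelled atoms bear about as much charge, whatever its sign, at the transition state as at the reactant end of the path. Of every 100 steps computed alike whose labelled atoms bear about as much charge, signs aside, at the transition state, acetonitrile in the conductor-like model lowers the barrier in 51, leaves it about the same in 33 and raises it in 16: this step is one of the 16 with the higher barrier; in SMD acetonitrile raises this step's barrier.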